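In `C/[N:8]=[N:9]\O` the double bond N9-N8 lies between a nitrogen that bears a methyl group, N8, and a nitrogen that bears a hydroxyl group, N9. In `C[NH:6]C` the nitrogen N6 carries two methyl groups and the hydrogen H6. The product `C[N:8]([NH:9]O)[N:6](C)C` shows what has to happen. N8-N6 forms, and N8 ends up with three substituents: its methyl group, N9 and the dimethylamino nitrogen. N9-H6 forms, while N6-H6 breaks, so the amine hydrogen passes to the nitrogen that holds the hydroxyl group. N9-N8 drops to a single bond. The amine thus adds its nitrogen-hydrogen bond across the double bond, and at the saddle point the reacting atoms N6, H6, N9 and N8 form a ring of four atoms. The saddle point and the minima on both sides were optimised at B3LYP-D3(BJ)/def2-SVP in the gas phase; each further level is a single point on those geometries. How high is the barrier of this step at the geometry's own level? What do the other two levels give for it, and by how much does each number stand apart from the first? A convention comes before any energy: unless something else is named, an energy here is an electronic energy at B3LYP-D3(BJ)/def2-SVP in the gas phase, and a barrier is counted from the separated molecules. For the addition through the four-membered ring, on the geometries optimised at B3LYP-D3(BJ)/def2-SVP, the saddle point's and those of the minima on both sides, the barrier in electronic energy above the separated molecules in the gas phase comes to 60.0 kcal/mol at B3LYP-D3(BJ)/def2-SVP, 66.1 kcal/mol at B3LYP/def2-SVP and 63.2 kcal/mol at M06-2X/def2-TZVP. The first pair of levels differs in one term only, and at B3LYP-D3(BJ)/def2-SVP, in electronic energy, the D3(BJ) dispersion term lowers the barrier, counted from the separated molecules, by 6.1 kcal/mol. For the remaining level, going from B3LYP-D3(BJ)/def2-SVP to M06-2X/def2-TZVP//B3LYP-D3(BJ)/def2-SVP, in electronic energy in the gas phase, raises the barrier, counted from the separated molecules, by 3.2 kcal/mol.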